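Before the forecaster lay the reaction as drawn, `CC[C:8]#[N+:2][O-:5].C[C:7]#[C:3]Br>>CC[c:8]1[n:2][o:5][c:7](C)[c:3]1Br`, along with the bonds that change, the level and the medium. As drawn, from left to right, this step is a 1,3-dipolar cycloaddition of a nitrile oxide to an alkyne. Partner A is `CC[C:8]#[N+:2][O-:5]`, which bears N2, O5 and C8, and partner B is `C[C:7]#[C:3]Br`, which bears C3 and C7. C8 carries the ethyl group, C7 the methyl group and C3 the bromine. Two bonds form, C8-C3 and O5-C7, and the product holds a ring of five atoms. Hidden from the forecaster was every computed number: how high the step climbs, and how long the forming bonds are at the transition state. What can be argued from the drawing alone?

Although the HOMO of a nitrile oxide is largest on the oxygen, the forecaster reasoned, mistakenly, that the carbon end of the dipole carried the larger share of the frontier electron density. It expected the carbon-carbon bond to lead for that reason. Bromine should polarize the triple bond and make C3 the better acceptor end, and the methyl group on C7 should push density toward C3. The oxygen should then reach C7 last. The forecaster concluded that C8-C3 would be distinctly shorter than O5-C7 at the transition state. It judged that both forming bonds would still be far longer there than in the product, and that the ring would emerge only past the saddle point. The transition state should therefore be early. It guessed a figure for the enthalpy barrier above the complex of the two partners as well.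

A sceptic starts by asking what kind of point is under discussion. The optimised structure has a single imaginary frequency of 437i cm-1, and the path has a single stage. Which motion carries the system across that point? In the calculation, of the stretching of the two forming bonds in the imaginary mode, C8-C3 makes up 73%.

What has to be known next is the length of each forming bond. For the carbon-carbon bond, the saddle point has C8-C3 at 2.27 Å at the transition state. The forecast of 2.15 Å for C8-C3 turned out 0.12 Å too short, which counts as a hit. The carbon-oxygen bond comes out as O5-C7 at 2.34 Å, and the forecast of 2.40 Å for O5-C7 turned out 0.06 Å too long, which counts as a hit. To judge these lengths, a reader needs the finished ring, which has C8-C3 at 1.43 Å at the product end of the path and O5-C7 at 1.34 Å.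

Lengths alone leave the electrons unaccounted for, so bond orders come next. By bond order is meant the Wiberg bond order in the IAO basis, by charge the IAO charge, at B3LYP-D3(BJ)/def2-SVP. The new contacts stand at C8-C3 with a bond order of 0.25 at the transition state and O5-C7 with a bond order of 0.19. Among the bonds of the partners themselves, the same structure has N2-O5 with a bond order of 1.40, C8-N2 with a bond order of 2.16 and C3-C7 with a bond order of 2.52. How far have the forming bonds come? Here C8-C3 has covered 20% of the way to its product bond order, and O5-C7 has covered 16% of the way to its product bond order. The two forming bonds have made 18% of their change in bond order on average. On the look of the saddle point, the blind forecast that the transition state would be early holds: the saddle point is early.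

Has charge moved between the partners by then? In the calculation, partner A has given up 0.04 e of charge at the transition state, and partner B has taken up 0.04 e of charge at the transition state. Which frontier pairing has the narrower gap? The gap from the HOMO of partner A to the LUMO of partner B at B3LYP-D3(BJ)/def2-SVP, 7.1 eV, is smaller than the gap from the HOMO of partner B to the LUMO of partner A at B3LYP-D3(BJ)/def2-SVP, 7.5 eV.

Energies enter only now. Unless the sentence names something else, read every energy as enthalpy at ωB97M-V/def2-TZVP on geometries from B3LYP-D3(BJ)/def2-SVP in the gas phase and every barrier as measured from the complex of the two partners. What does it cost to bend the partners into this shape? The electronic distortion energy of partner B at B3LYP-D3(BJ)/def2-SVP in the gas phase, 9.5 kcal/mol, is smaller than that of partner A, 15.4 kcal/mol. The balance of the whole encounter runs this way: the 15.4 kcal/mol of electronic energy to distort partner A, the 9.5 kcal/mol of electronic energy to distort partner B and the electronic interaction energy of -14.4 kcal/mol between them add up to the barrier of 10.5 kcal/mol in electronic energy above the separated molecules at B3LYP-D3(BJ)/def2-SVP in the gas phase.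

Where does the path end? Its two ends are separated by a -82.5 kcal/mol reaction energy between the minima at the two ends of the path, in enthalpy at ωB97M-V/def2-TZVP//B3LYP-D3(BJ)/def2-SVP in the gas phase.

One question remains, the height of the step itself. For that climb, the calculation gives an 18.3 kcal/mol barrier above the complex of the two partners, in enthalpy at ωB97M-V/def2-TZVP//B3LYP-D3(BJ)/def2-SVP in the gas phase. The blind forecast of 16.0 kcal/mol for the barrier in enthalpy above the complex of the two partners at ωB97M-V/def2-TZVP//B3LYP-D3(BJ)/def2-SVP in the gas phase turned out 2.3 kcal/mol too low.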